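How high is the barrier when one aromatic ring swings through the plane of its neighbour? Start with the drawing: `O(c1c[cH:1][c:11](cc1)-[n:8]1[c:6](-[c:4]2[c:2](ccc[cH:7]2)[F:3])[n:10]n[cH:5]1)CCCCCC`. Behind the geometries and energies stands OrbMol v2 (a neural network potential). The moving part is C6-C4, the single bond that joins a five-membered ring holding three nitrogens to a six-membered fluorophenyl ring. No bond forms or breaks: this is a turn around the bond between two aromatic rings, through the plane. Follow the atoms round the axis, and you find C6 bonded to N8 and N10 inside its ring, while C4 is bonded to C2 and C7 inside its own. Now look further out: through C11, N8 carries a benzene ring, and that ring has a hexyloxy chain on the carbon opposite C11. Of the four atoms beside the axis, N10 is bare, N8 bears an aryl ring, C7 bears a hydrogen and C2 bears a fluorine. The drawing leaves several questions open, and you can take them in turn. Which atoms have to meet as the rings swing past each other? In the flat form N8 lines up with C7, and N10 with C2. How tight do those two meetings get? Where N8 passes C7, C11···H7 closes to 2.32 Å at the top. Where N10 passes C2, the nearest approach is N10···F3 at 2.65 Å. What do the rings do along the way? The angle between the two ring planes is about 60° at the outset, 0° at the top and about 55° at the finish. At the top the torsion angle N8-C6-C4-C2 comes to 180°. C11-N8 turns as well on the way. Does the axis itself stretch? At the outset C6-C4 is 1.47 Å, at the top 1.48 Å, at the finish 1.47 Å. And what about the angle at C4? The angle C6-C4-C7 reads 123° at the top, against 121° at the outset and 121° at the finish. The potential aims to copy ωB97M-V with def2-TZVPD. So what does the passage cost you? Gas-phase electronic energy is meant, measured from the starting minimum. On the way to the top you cross a 3.8 kcal/mol barrier. The path was followed from a single initial conformer. Do the two ends come out level? The end minus the start comes to 0.0 kcal/mol, and the two count as level. Only this passage was computed, not the one that brings N8 past C2.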